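How far have the two new bonds come by the time this pair reaches its transition state? Start from the drawing: `N#C[C:4]#[N+:3][O-:9].COC[CH:6]=[S:8]>>COC[C@@H:6]1[O:9][N:3]=[C:4](C#N)[S:8]1`. The step drawn here, read from left to right, is a 1,3-dipolar cycloaddition of a nitrile oxide to a thiocarbonyl group. Partner A is `N#C[C:4]#[N+:3][O-:9]`, which bears N3, C4 and O9, and partner B is `COC[CH:6]=[S:8]`, which bears C6 and S8.

Read the structures with me. What has to form? C4-S8 forms and O9-C6 forms, so the product holds a ring of five atoms: C6, O9, N3, C4 and S8. What has to give way? S8-C6 drops to a single bond, and C4-N3 goes from the triple bond drawn in partner A to the double bond drawn in the product. What sits on the reacting atoms? C4 carries the cyano group, and C6 carries a methoxymethyl group and one hydrogen. In partner A, N3 bears a formal positive charge and O9 a formal negative one; the product as drawn has neither. Carry three questions forward: how long are the forming bonds at the saddle point, which partner gives up electrons, and what does bending each partner cost?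

Take the lengths. The saddle point shows lengths of 2.45 Å for C4-S8 and 2.41 Å for O9-C6 at the transition state. The product end has a C4-S8 distance of 1.78 Å at the product end of the path and an O9-C6 distance of 1.44 Å. One note on terms: by bond order is meant the Wiberg bond order in the IAO basis, by charge the IAO charge, at B3LYP-D3(BJ)/def2-SVP. How far has each bond travelled? C4-S8 stands at 26% of its change in bond order at the transition state, and O9-C6 stands at 20% of its change in bond order. Where on the path are we, then? The transition state is early, and the path has a single stage.

Which partner gives electrons? Partner B has given up 0.05 e of charge at the transition state, and partner A has taken up 0.05 e of charge at the transition state. What do the frontier orbitals say? The gap from the HOMO of partner B to the LUMO of partner A at B3LYP-D3(BJ)/def2-SVP, 3.9 eV, is smaller than the gap from the HOMO of partner A to the LUMO of partner B at B3LYP-D3(BJ)/def2-SVP, 6.0 eV.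

Now the energies. For these, the setting, unless another is named: electronic energy, ωB97M-V/def2-TZVP//B3LYP-D3(BJ)/def2-SVP, the gas phase, with a barrier measured from the separated molecules. How high is the climb? The calculation gives a barrier of 5.9 kcal/mol above the separated molecules, in electronic energy at ωB97M-V/def2-TZVP//B3LYP-D3(BJ)/def2-SVP in the gas phase. What does the bending cost? The 14.2 kcal/mol of electronic energy to distort partner A, the 2.4 kcal/mol of electronic energy to distort partner B and the electronic interaction energy of -13.5 kcal/mol between them add up to the barrier of 3.1 kcal/mol in electronic energy above the separated molecules at B3LYP-D3(BJ)/def2-SVP in the gas phase. And where does the step end? It comes to rest at a reaction energy of -50.5 kcal/mol between the separate, relaxed molecules of the two sides, in electronic energy at ωB97M-V/def2-TZVP//B3LYP-D3(BJ)/def2-SVP in the gas phase.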